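Let us begin with what is on the board. The diene `CC(=O)O/[CH:1]=[CH:6]/[CH:7]=[CH2:8]` carries an acetoxy group on C1, with the ester oxygen bonded straight to that carbon. C8, at the other end of the four-carbon chain, is a plain methylene end with no substituent. The other molecule, `C[N:2]=[O:5]`, has a methyl group on N2, and O5 is bonded to N2 alone.

Each end of the diene has to find a partner, and there are two ways to pair them. In the ortho pairing, C1-N2 and C8-O5 form, and the ring closes to `CC(=O)O[C@H:1]1[CH:6]=[CH:7][CH2:8][O:5][N:2]1C`, with the acetoxy carbon bonded to nitrogen. In the meta pairing, C8-N2 and C1-O5 form, and we arrive at `CC(=O)O[C@H:1]1[CH:6]=[CH:7][CH2:8][N:2](C)[O:5]1`, with that carbon bonded to oxygen. Either way two bonds form, C6-C7 rises to a double bond, and C1-C6, C7-C8 and N2-O5 each drops to a single bond. Each pairing comes in two shapes, exo and endo, and that gives us four paths from one pair of molecules: exo ortho, endo meta, exo meta and endo ortho. The reacting atoms form a ring of six atoms on every one of them.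

Here are the questions for the board. How high is each barrier? Do the pairing and the shape mark the paths apart? What differs at the transition states themselves?

Now we walk each path up to its transition state, and bond orders are Wiberg bond orders in the IAO basis and charges are IAO charges, at B3LYP-D3(BJ)/def2-SVP. How far have the two new bonds come? We take the paths in turn. C1-N2 stands at 47% of its change in bond order at the transition state of the exo ortho path, and C8-O5 stands at 32% of its change in bond order. The meta pairing comes next, where C8-N2 stands at 43% of its change in bond order at the transition state of the endo meta path, and C1-O5 stands at 13% of its change in bond order. Its other shape forms the same two bonds, and here C8-N2 stands at 47% of its change in bond order at the transition state of the exo meta path, and C1-O5 stands at 28% of its change in bond order. Then we return to the ortho pairing, where C1-N2 stands at 43% of its change in bond order at the transition state of the endo ortho path, and C8-O5 stands at 15% of its change in bond order.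

How high does each transition state stand? What follows is electronic energy at ωB97M-V/def2-TZVP on geometries from B3LYP-D3(BJ)/def2-SVP in the gas phase wherever nothing else is named, with each barrier counted from the separated molecules. Set in a row, in rising order of the barrier in electronic energy above the separated molecules at ωB97M-V/def2-TZVP//B3LYP-D3(BJ)/def2-SVP in the gas phase: the endo ortho path, 11.8 kcal/mol, and the endo meta path, 12.6 kcal/mol, about the same; the exo meta path, 18.2 kcal/mol; the exo ortho path, 20.2 kcal/mol. Reading the two endo paths beside each other, the barrier in electronic energy above the separated molecules at ωB97M-V/def2-TZVP//B3LYP-D3(BJ)/def2-SVP in the gas phase of the endo ortho path and that of the endo meta path lie 0.8 kcal/mol apart, which counts as about the same. The endo ortho path and the endo meta path lie too close to name a winner. The ortho pairing in its two shapes comes next: the barrier in electronic energy above the separated molecules at ωB97M-V/def2-TZVP//B3LYP-D3(BJ)/def2-SVP in the gas phase of the endo ortho path lies 8.4 kcal/mol below that of the exo ortho path. Across the two pairings, the barrier in electronic energy above the separated molecules at ωB97M-V/def2-TZVP//B3LYP-D3(BJ)/def2-SVP in the gas phase of the endo ortho path lies 6.4 kcal/mol below that of the exo meta path. And what of the two ring products? In rising order of the reaction energy in electronic energy between the separate, relaxed molecules of the two sides at ωB97M-V/def2-TZVP//B3LYP-D3(BJ)/def2-SVP in the gas phase: the endo meta path, -39.2 kcal/mol, and the exo meta path, -39.2 kcal/mol, and the endo ortho path, -38.2 kcal/mol, and the exo ortho path, -38.2 kcal/mol, about the same.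

What sets the four transition states apart? Which of the two new bonds is further along in the meta pairing? At the transition state of the endo meta path, C8-N2 is further along than C1-O5, and at the transition state of the exo meta path, C1-O5 is less advanced than C8-N2. And in the endo ortho path? At the transition state of the endo ortho path, C1-N2 is further along than C8-O5. Where do the saddle points stand along the way from molecules to ring? The transition state is early in all four paths.

Now the charges, beginning with the oxygen atom. In the calculation, the ortho pairing has a charge of -0.29 e on O5 at the transition state of the exo ortho path and a charge of -0.31 e on O5 at the transition state of the endo ortho path. The meta pairing has a charge of -0.32 e on O5 at the transition state of the exo meta path and a charge of -0.33 e on O5 at the transition state of the endo meta path. Next comes the nitrogen that bears the methyl group: in rising order of the charge on N2 at the transition state: the exo ortho path, 0.03 e, and the exo meta path, 0.04 e, about the same; the endo meta path, 0.09 e, and the endo ortho path, 0.09 e, about the same. Does that charge go along with the barrier on these four paths?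

Among the four paths, in every pair that differs in both, the lower barrier in electronic energy above the separated molecules at ωB97M-V/def2-TZVP//B3LYP-D3(BJ)/def2-SVP in the gas phase goes with the more positive charge on N2 at the transition state; in one further pair the barrier differs though that charge does not.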